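`C[N:5]([CH2:7][CH:1]=[CH2:2])[C:9](c1ccccn1)=[CH2:4]`

Let us start with the two drawings on the board. Both members have a nitrogen, N5, that carries a methyl group and an allyl chain running C7, C1, C2. N5 is bonded to C9, and C9 has a double bond to a terminal methylene, C4. C9 also carries the group we vary: a 2-pyridyl ring in `[CH2:2]=[CH:1][CH2:7][N:5](C)[C:9](=[CH2:4])c1ccccn1` and a methoxymethyl group in `[CH2:2]=[CH:1][CH2:7][N:5](C)[C:9](=[CH2:4])COC`. We can list the changes from the drawings. C4-C2 forms, N5-C7 breaks, C9-N5 and C7-C1 each rise to a double bond, and C4-C9 and C1-C2 each drop to a single bond. The varied group therefore stands directly on a reacting atom, C9, between N5 and C4, in the six-atom chair ring of the transition state.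

The forecaster reasoned that the methoxymethyl group cannot conjugate with either double bond and should do close to nothing to the barrier. The forecaster argued that the 2-pyridyl ring should stabilise the transition state by delocalization more than it stabilises the enamine or the imine. It thought that conjugation with the forming imine would help as well. The forecaster expected the 2-pyridyl member to have the lower barrier, and it guessed a size for the gap.

Now the energies: barriers are counted from the reactant at its lowest located minimum; unless something else is named they are given in electronic energy, in the gas phase, at ωB97M-V/def2-TZVP//B3LYP-D3(BJ)/def2-SVP. The blind forecast that the 2-pyridyl member would have the lower barrier holds: the barrier in electronic energy above the reactant at its lowest located minimum at ωB97M-V/def2-TZVP//B3LYP-D3(BJ)/def2-SVP in the gas phase for the methoxymethyl member, 40.0 kcal/mol, is higher than that for the 2-pyridyl member, 38.5 kcal/mol. As for the size of the gap, the blind forecast of 2.5 kcal/mol for the gap by which the 2-pyridyl member would lie below the other, both barriers taken in electronic energy above the reactant at its lowest located minimum at ωB97M-V/def2-TZVP//B3LYP-D3(BJ)/def2-SVP in the gas phase, came out 1.0 kcal/mol too large, which counts as a hit. Read from one member to the other, the barrier in electronic energy above the reactant at its lowest located minimum at ωB97M-V/def2-TZVP//B3LYP-D3(BJ)/def2-SVP in the gas phase of the methoxymethyl member lies 1.5 kcal/mol above that of the 2-pyridyl member.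

Now we look at each transition state. By bond order is meant the Wiberg bond order in the IAO basis, by charge the IAO charge, at B3LYP-D3(BJ)/def2-SVP. The neighbours of C9 are N5 and C4, and we ask about the two bonds those atoms carry: C4-C2, the new bond, and then N5-C7, the one that is lost. We also want the charges on the four atoms at the ends of those bonds. The two members are about the same in the share of its change in bond order that C4-C2 has made, the share of its change in bond order that N5-C7 has made, the charge on C4, the charge on N5, the charge on C7 and the charge on C2, all at the transition state.

Inside the 2-pyridyl member we can set the two bonds against each other. At the transition state of the 2-pyridyl member, N5-C7 and C4-C2 are about equally far along. Where along the path does the saddle point sit? The transition state is central in both members. And where does the step end, once the imine stands? The reaction energy in electronic energy between the separate, relaxed molecules of the two sides at ωB97M-V/def2-TZVP//B3LYP-D3(BJ)/def2-SVP in the gas phase for the 2-pyridyl member, -6.6 kcal/mol, and that for the methoxymethyl member, -7.2 kcal/mol, are about the same. Finally, we put the other pair of barriers on the board: the barrier in electronic energy above the reactant at its lowest located minimum at B3LYP-D3(BJ)/def2-SVP in the gas phase for the methoxymethyl member, 36.6 kcal/mol, is higher than that for the 2-pyridyl member, 34.1 kcal/mol.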